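Which bonds have to be made here, and which broken? Read the reaction as drawn: `N#CC[C:4](CC#N)=[C:5]=O.FC(F)(F)[C:7]#[CH:9]>>N#CC[C:4]1(CC#N)[C:5](=O)[CH:9]=[C:7]1C(F)(F)F`. As drawn, from left to right, this step is a [2+2] cycloaddition of a ketene with an alkyne to a cyclobutenone. Two bonds form, C4-C7 and C5-C9, and no bond breaks outright. What about the bonds already in place between the reacting atoms? C4-C5, a double bond in the ketene, drops to a single bond. C9-C7 is a triple bond in the alkyne and a double bond in the product. Now look at what each reacting atom carries. C4 is the substituted end of the ketene: it bears two identical cyanomethyl groups, each a methylene with a cyano group on it. C5 is the central carbon of the ketene, and its one substituent is the oxygen. On the alkyne, C7 bears the trifluoromethyl group and C9 bears a hydrogen. Which end of the alkyne pairs with which end of the ketene? The carbon with the trifluoromethyl group pairs with the carbon with the two cyanomethyl groups, and the carbon with the hydrogen pairs with the central carbon of the ketene. The ring of the product has four atoms, C4, C5, C9 and C7, and C5 is its carbonyl carbon. The structures are the gas-phase ones throughout, and a solvent model is laid on them in single-point calculations; a barrier is counted from the separated molecules; all barriers rest on electronic energies from B3LYP-D3(BJ)/def2-SVP. This step's barrier stands at 24.7 kcal/mol in the gas phase and at 25.0 kcal/mol in a conductor-like polarizable continuum model of toluene, a shift of +0.3 kcal/mol with the change of medium. With 102 steps of this class counted, the barrier shifts by a median of -0.9 kcal/mol, in eight of ten steps by -1.5 kcal/mol to -0.2 kcal/mol; this step belongs to those counted and lies above that span. Turning to a further step of this class, the barrier in the conductor-like model of toluene is estimated as the one in the gas phase less 0.9 kcal/mol, the margin being 0.7 kcal/mol, the farthest that the span runs from its median; the margin speaks of the shift alone and leaves open whether the continuum model is right; with 0.7 kcal/mol of margin on 0.9 kcal/mol, eight cases of ten share the sign of the shift, while its size runs from -1.5 kcal/mol to -0.2 kcal/mol: which way is settled, how far is not. This step's barrier by the rule is 24.7 kcal/mol less 0.9 kcal/mol, which is 23.8 kcal/mol; the calculation in the conductor-like model of toluene gives 25.0 kcal/mol; the two lie 1.2 kcal/mol apart, outside the margin; with nothing taken off the gap would be 0.3 kcal/mol: on this step the rule does worse than leaving the barrier as it is.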